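Which bonds have to be made and broken in `COC(OC)/[N:4]=[CH:1]/[CH:8]=[N+:7]=[N-:3]>>COC(OC)[n:4]1[cH:1][cH:8][n:7][n:3]1`?

As drawn, from left to right, this step is a ring closure of an alpha-diazoimine to a 1,2,3-triazole.

N4-N3 is the one bond that forms. N4-C1 and C8-N7 drop to single bonds and C1-C8 rises to a double bond. Nothing has to be broken.

What stands at the reacting atoms in `COC(/[N:4]=[CH:1]/[CH:8]=[N+:7]=[N-:3])OC`? The reactant is an open chain of N4, C1, C8, N7 and N3. N4 is the imine nitrogen, double-bonded to C1, and it bears a dimethoxymethyl group. C1 and C8 each bear one hydrogen. C8 is the diazo carbon. It is bonded to N7, which has the formal positive charge, and N7 is bonded to the terminal N3, which has the formal negative charge.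

What is new in `COC(OC)[n:4]1[cH:1][cH:8][n:7][n:3]1`? N4-N3 closes a five-membered ring, and the molecule has lost both formal charges. N3 now bears N4 as well as N7, and N4 is bonded to three atoms: C1, N3 and the carbon of the dimethoxymethyl group.

Barriers from the reactant at its lowest located minimum, in electronic energy, in the gas phase, on geometries optimised at B3LYP-D3(BJ)/def2-SVP.

9.0 kcal/mol at B3LYP/def2-SVP, 8.0 kcal/mol at B3LYP-D3(BJ)/def2-SVP: this step's barrier moves by -1.0 kcal/mol between the two.

For that change the class's median is -0.6 kcal/mol over 80 steps computed alike; eight of ten lie between -1.1 kcal/mol and +0.1 kcal/mol; this step lies inside that span.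

The class moves by -0.6 kcal/mol in the median, by less than its allowance; on a single step the median may help or not; for a next step of this class computed alike, add the class's median to its barrier at B3LYP/def2-SVP and allow 0.7 kcal/mol either way for the barrier at B3LYP-D3(BJ)/def2-SVP: it held in eight of ten or more of these steps.

Taken as it is, this step's barrier at B3LYP/def2-SVP misses the one at B3LYP-D3(BJ)/def2-SVP by 1.0 kcal/mol; with the median added it reads 8.4 kcal/mol and misses by 0.4 kcal/mol: within the allowance.

The 80 steps counted do not include this step.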